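Start with the molecule as drawn, `CC/[CH:6]=[CH:5]/[O:1][CH2:9]/[CH:4]=[CH:8]\C`. O1 is an ether oxygen with two different carbon arms. On one side it is bonded to C5, which is doubly bonded to C6, and C6 carries an ethyl group. On the other side it is bonded to the methylene carbon C9, then comes C4, doubly bonded to C8, and C8 carries a methyl group. The two alkene ends, C6 and C8, are the carbons with alkyl groups on them; C5, C4 and C9 carry only hydrogens besides their chain neighbours.

Now the product, `CC[C@H:6]([C@@H:8](C)[CH:4]=[CH2:9])[CH:5]=[O:1]`. C6-C8 forms as the one new bond, and O1-C9 breaks. C5-O1 rises to a double bond and gives the aldehyde, and C9-C4 rises to a double bond and gives the terminal vinyl group. C6-C5 drops to a single bond, and C4-C8 drops to a single bond as well. C6 and C8 both turn into stereocentres, side by side, one with the ethyl group and one with the methyl group. At the saddle point the reacting atoms O1, C5, C6, C8, C4 and C9 form a ring of six atoms, and its shape in the optimised structure is a boat.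

The geometries of the saddle point and of the minima on both sides come from B3LYP-D3(BJ)/def2-SVP; every other level is a single point on those geometries. For a chemist who wants to plan with such a number, the questions are plain. How high is the barrier at the level of the geometries? What does each of the other levels make of the same step? By how much does each one differ?

The convention comes before any energy: barriers are counted from the reactant at its lowest located minimum; unless something else is named they are given in electronic energy, in the gas phase, at B3LYP-D3(BJ)/def2-SVP. For the step itself the calculation gives a 31.1 kcal/mol barrier in electronic energy above the reactant at its lowest located minimum at B3LYP-D3(BJ)/def2-SVP in the gas phase. On the way to the aldehyde it finds a reaction energy of -14.0 kcal/mol in electronic energy between the separate, relaxed molecules of the two sides at B3LYP-D3(BJ)/def2-SVP in the gas phase.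

Now the other levels, one after another, on the same geometries. The next one yields a 33.2 kcal/mol barrier in electronic energy above the reactant at its lowest located minimum at B3LYP/6-31G(d)//B3LYP-D3(BJ)/def2-SVP in the gas phase. As for the difference, going from B3LYP-D3(BJ)/def2-SVP to B3LYP/6-31G(d)//B3LYP-D3(BJ)/def2-SVP, in electronic energy in the gas phase, raises the barrier, counted from the reactant at its lowest located minimum, by 2.1 kcal/mol.

At the level after that the result is a 29.5 kcal/mol barrier in electronic energy above the reactant at its lowest located minimum at B3LYP-D3(BJ)/def2-TZVP//B3LYP-D3(BJ)/def2-SVP in the gas phase. Here going from B3LYP-D3(BJ)/def2-SVP to B3LYP-D3(BJ)/def2-TZVP//B3LYP-D3(BJ)/def2-SVP, in electronic energy in the gas phase, lowers the barrier, counted from the reactant at its lowest located minimum, by 1.7 kcal/mol.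

Then the two remaining levels. One of them comes out with a 33.5 kcal/mol barrier in electronic energy above the reactant at its lowest located minimum at PBE0-D3(BJ)/def2-TZVP//B3LYP-D3(BJ)/def2-SVP in the gas phase, and going from B3LYP-D3(BJ)/def2-SVP to PBE0-D3(BJ)/def2-TZVP//B3LYP-D3(BJ)/def2-SVP, in electronic energy in the gas phase, raises the barrier, counted from the reactant at its lowest located minimum, by 2.3 kcal/mol. The other one returns a 39.5 kcal/mol barrier in electronic energy above the reactant at its lowest located minimum at M06-2X/6-31G(d)//B3LYP-D3(BJ)/def2-SVP in the gas phase. Its reaction energy is a reaction energy of -14.3 kcal/mol in electronic energy between the separate, relaxed molecules of the two sides at M06-2X/6-31G(d)//B3LYP-D3(BJ)/def2-SVP in the gas phase. For the barrier, going from B3LYP-D3(BJ)/def2-SVP to M06-2X/6-31G(d)//B3LYP-D3(BJ)/def2-SVP, in electronic energy in the gas phase, raises the barrier, counted from the reactant at its lowest located minimum, by 8.3 kcal/mol.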